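The bonds to make and break are read from this drawing: `CC(=O)[C-:6]([N+:4](CC(C)C)=[CH2:1])[C:9](C)=[O:8]>>CC(=O)[C:6]1=[C:9](C)[O:8][CH2:1][N:4]1CC(C)C`. The step drawn here, read from left to right, is a ring closure of an acyl azomethine ylide to a 4-oxazoline. One bond has to be made, C1-O8, between the methylene end on nitrogen and the carbonyl oxygen of an acetyl group, and none has to be broken outright. In the reactant `[CH2:1]=[N+:4](CC(C)C)[C-:6](C(C)=O)[C:9](C)=[O:8]`, N4 carries a formal plus charge and three carbon neighbours: C1, joined to it by a double bond, the isobutyl group, and C6. C6 carries the formal minus charge and two acetyl groups, and one of these holds C9 and O8. N4-C1 drops to a single bond. C9-O8 drops to a single bond as well. C6-C9 rises to a double bond. The product `CC(=O)[C:6]1=[C:9](C)[O:8][CH2:1][N:4]1CC(C)C` has a five-membered ring of C1, N4, C6, C9 and O8, and it carries no formal charge. In it C1 is a methylene carbon between N4 and O8, and the ring double bond C6-C9 has an acetyl group at C6 and a methyl group at C9. Every barrier here is an electronic energy at B3LYP-D3(BJ)/def2-SVP; every barrier is taken from the reactant at its lowest located minimum; nothing was optimised in a solvent model: the gas-phase geometries are kept, and the energy in such a model is computed on them as they are. This step's barrier is 3.4 kcal/mol in a conductor-like polarizable continuum model of acetonitrile and 3.0 kcal/mol in the SMD (solvation model based on density) continuum model of acetonitrile: a change of -0.4 kcal/mol. Taking the 43 counted steps of the class together, the same change of model shifts the barrier by -0.5 kcal/mol in the median, and by -0.7 kcal/mol to -0.4 kcal/mol in eight of ten; this step is one of the counted; it lies at the upper edge of that span. As for a further step of this class, its barrier in the conductor-like model of acetonitrile less 0.5 kcal/mol stands for the one in the SMD model of acetonitrile; the margin that goes with the estimate is 0.2 kcal/mol (so far does the span reach from its median); the margin is as wide as the shift scatters in the class and says nothing of a model's accuracy. On the present step 3.4 kcal/mol less 0.5 kcal/mol comes out at 2.9 kcal/mol, beside 3.0 kcal/mol computed in the SMD model of acetonitrile, so that 0.1 kcal/mol lies between the two, inside the margin; with nothing taken off the gap would be 0.4 kcal/mol.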